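Take the rings first: in compound P, `[c:2]1([NH:1]C(C)C)[c:7]([c:4](Cl)nc(Nc2ccccc2)n1)-[c:5]1[c:6](ccc[c:8]1F)[Cl:3]`, a six-membered ring holding two nitrogens is joined through the single bond C7-C5 to a benzene ring. Next to the axis of compound P, C8 bears a fluorine, C6 bears a chlorine, C2 bears a nitrogen substituent and C4 bears a chlorine. A neural network potential named OrbMol v2 yielded both energies and geometries. That nitrogen substituent is an isopropylamino group, and an anilino group sits on the carbon between the ring nitrogens. In the flat form of compound P C2 lines up with C6, and C4 with C8. At the outset the twist about C7-C5 of compound P is about 75°, at the top 5°, at the finish about 75°.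

Now the second drawing. Compound Q, `C(=O)([NH:15][c:14]1[c:16](-[c:13]2[c:10](cnc[c:9]2Cl)[Cl:11])[n:12]oc1C)NCc1cnc(OC(C)C)cc1`, joins a five-membered ring, with its oxygen and nitrogen bonded to each other, to a six-membered ring through C13-C16, and the ring nitrogen of that second ring lies opposite C13. Around C13-C16 of compound Q, C10 bears a chlorine, C9 bears a chlorine, C14 bears a nitrogen substituent and N12 is bare. A methyl group sits on the carbon next to the ring oxygen, and N15 opens a urea whose far nitrogen holds a pyridylmethyl group with an isopropoxy substituent. At the top C10 of compound Q faces N12 and C9 faces C14. The twist about C13-C16 of compound Q moves from about 65° through 5° at the top to about 65°. C14-N15 of compound Q turns as well on the way.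

The third drawing has a fused pair. Compound R, `c1ccoc1C(=O)[NH:17][c:19]1nc2nc(ncc2[cH:25][c:24]1-[c:18]1[c:23]([Cl:20])ccc[c:21]1Cl)C`, has two six-membered rings sharing an edge and holding three nitrogens between them, and C24 of that pair is joined through C18-C24 to a benzene ring. Of the four atoms beside the axis of compound R, C21 bears a chlorine, C23 bears a chlorine, C25 bears a hydrogen and C19 bears a nitrogen substituent. N17 belongs to an amide leading to a furan ring, and a methyl group sits on the carbon between the two nitrogens of the outer ring. In the flat form of compound R C23 lines up with C25, and C21 with C19. The twist of one ring against the other of compound R goes from about 85° at the outset to 17° at the top and to about 80° at the finish. A turn about C19-N17 of compound R comes with the motion. In each the step is the passage of two joined aromatic rings through a common plane.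

How, then, do the barriers rank? The measure is gas-phase electronic energy, from the first minimum. The computation gives a 38.3 kcal/mol barrier for compound P. A single starting conformer stands behind each barrier. On the edge where C2 of compound P faces C6, the closest contact at the top is H1···Cl3 at 2.54 Å. End minus start of compound P is 0.2 kcal/mol, too little to call one the lower. The other two paths carry an 18.8 kcal/mol barrier for compound Q and a climb of 30.3 kcal/mol to the saddle point for compound R. Each molecule has one computed saddle point here, and others may exist. At the top, where C10 of compound Q meets N12, Cl11···N12 is down to 2.75 Å. The second minimum of compound Q sits 2.8 kcal/mol above the first. The potential stands in for ωB97M-V/def2-TZVPD. At the top, where C23 of compound R meets C25, Cl20···H25 is down to 2.38 Å. These are different molecules, so a gap in barrier need not come from the axis alone. The end of compound R lies at 0.3 kcal/mol against the start, which counts as level. Ranked by rising barrier: compound Q, compound R, compound P.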